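`[NH:1]=[CH2:7].C=C(N)[CH:8]([NH2:2])[CH3:9]`

How high is the barrier for this step, and how much does that number depend on the level of theory?

Start with the drawing, where each reacting atom can be read off. In one molecule, N1 carries one hydrogen and is double-bonded to C7, a methylene end. In the other, C8 carries the amino group N2 and also a carbon bearing an amino group and a methylene end. Next to C8 stands C9, a methyl carbon, and H9 is one of its hydrogens.

Written out, the step is `[NH:1]=[CH2:7].C=C(N)[CH:8]([NH2:2])[CH3:9]>>C=C(N)[CH:8]=[CH2:9].[NH2:1][CH2:7][NH2:2]`.

Now compare the two sides. C7-N2 forms and N1-H9 forms, while H9-C9 breaks and N2-C8 breaks. C7-N1 drops to a single bond, and C8-C9 rises to a double bond. The amino group N2 thus passes from C8 to C7, and H9 passes from C9 to N1. At the saddle point the reacting atoms N1, C7, N2, C8, C9 and H9 form a ring of six atoms.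

The saddle point and the minima on both sides were optimised at B3LYP-D3(BJ)/def2-SVP, and each other level is a single point on those geometries. Two questions are open. How high is the barrier for this exchange of partners? How far does that number differ from level to level?

What follows is electronic energy at B3LYP-D3(BJ)/def2-SVP in the gas phase wherever nothing else is named, with each barrier counted from the separated molecules.

For this saddle point the calculation gives a 50.1 kcal/mol barrier in electronic energy above the separated molecules at B3LYP-D3(BJ)/def2-SVP in the gas phase. The balance of the step comes out as a 0.8 kcal/mol reaction energy in electronic energy between the separate, relaxed molecules of the two sides at B3LYP-D3(BJ)/def2-SVP in the gas phase.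

Next, take away the dispersion term, which leaves B3LYP/def2-SVP. The step then comes out with a 56.2 kcal/mol barrier in electronic energy above the separated molecules at B3LYP/def2-SVP//B3LYP-D3(BJ)/def2-SVP in the gas phase. Its balance stands at a -0.6 kcal/mol reaction energy in electronic energy between the separate, relaxed molecules of the two sides at B3LYP/def2-SVP//B3LYP-D3(BJ)/def2-SVP in the gas phase.

What does the dispersion term do to the barrier? At B3LYP-D3(BJ)/def2-SVP, in electronic energy, the D3(BJ) dispersion term lowers the barrier, counted from the separated molecules, by 6.2 kcal/mol.

The remaining level changes functional and basis set in one move. Here the saddle point comes with a 54.0 kcal/mol barrier in electronic energy above the separated molecules at M06-2X/def2-TZVP//B3LYP-D3(BJ)/def2-SVP in the gas phase. For the balance of the step there is a 0.2 kcal/mol reaction energy in electronic energy between the separate, relaxed molecules of the two sides at M06-2X/def2-TZVP//B3LYP-D3(BJ)/def2-SVP in the gas phase.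

And what is the shift against the level of the geometries? In electronic energy in the gas phase, the change from B3LYP-D3(BJ)/def2-SVP to M06-2X/def2-TZVP//B3LYP-D3(BJ)/def2-SVP raises the barrier, counted from the separated molecules, by 4.0 kcal/mol.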